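Question: for the step `C[C:5]12CN[CH:3]1[N:2]=[CH:8]2>>C[C:5]1=[CH:8][N:2]=[CH:3]NC1`, how high is the barrier, how long is the breaking bond at the saddle point, and where along the change of bonds does the transition state lie?

The forecaster could see the drawn structures of `C[C:5]12[CH:8]=[N:2][CH:3]1NC2` and `C[C:5]1=[CH:8][N:2]=[CH:3]NC1`, the bonds that change, the level and the medium. It could see no energy, no distance and no bond order from the calculation. From the drawing alone, C5 and C3 are the two atoms shared by two fused four-membered rings. One ring holds the methylene group and the amine nitrogen, the other holds N2 and C8. C5 carries the methyl group. C5-C3 breaks, and a single six-membered ring is left. In the drawn product C5-C8 rises to a double bond, C8-N2 drops to a single bond, and C3-N2 rises to a double bond.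

The forecaster reasoned that this is a four-electron electrocyclic opening of the nitrogen-containing four-membered ring. It expected the opening of both small rings at once and the conjugated pair of double bonds in the product to push the reaction forward. The forecaster thought that nitrogen in the opening ring should ease the step compared with an all-carbon ring. The forecaster argued that the six-membered product would force the two ends to turn in the disfavoured rotational sense, and that this should make the climb harder. Weighing the two, it expected a barrier somewhat under that of the plain all-carbon ring opening. For the geometry, the forecaster pictured a breaking bond that would be stretched but still partly intact. It expected the redistribution of bond order to stand about midway, so that the transition state should be central.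

Now the calculation, beginning with the geometry. The breaking bond starts from a C5-C3 distance of 1.56 Å at the reactant end of the path, and the saddle point shows a C5-C3 distance of 2.05 Å at the transition state. On this length, the forecast of 2.12 Å for C5-C3 was 0.07 Å too long, which counts as a hit.

Next comes the question of how far the bonds have come. For what follows, the charges are IAO charges and the bond orders are of Wiberg's kind, in the IAO basis, at B3LYP-D3(BJ)/def2-SVP. The four-membered ring of reacting atoms shows a bond order of 0.49 for C5-C3 at the transition state and a bond order of 1.22 for C5-C8. The two bonds to nitrogen show a bond order of 1.63 for C8-N2 and a bond order of 1.17 for C3-N2. By the calculation, C5-C3 stands at 53% of its change in bond order, and along the path the bonds change in one stage. On the position of the saddle point, the blind forecast that the transition state would be central holds: the transition state is central.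

The energies remain. Here energies are given in electronic energy at ωB97M-V/def2-TZVP//B3LYP-D3(BJ)/def2-SVP in the gas phase, unless something else is named, and a barrier is counted from the minimum at the reactant end of the path. The calculation gives a reaction energy of -43.5 kcal/mol in electronic energy between the minima at the two ends of the path at ωB97M-V/def2-TZVP//B3LYP-D3(BJ)/def2-SVP in the gas phase. For the climb it gives a 25.3 kcal/mol barrier in electronic energy above the minimum at the reactant end of the path at ωB97M-V/def2-TZVP//B3LYP-D3(BJ)/def2-SVP in the gas phase. On the barrier, the blind forecast of 31.0 kcal/mol for the barrier in electronic energy above the minimum at the reactant end of the path at ωB97M-V/def2-TZVP//B3LYP-D3(BJ)/def2-SVP in the gas phase was 5.7 kcal/mol too high.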